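The bonds to be made in `C[C:4](C#N)=[N+:6]=[N-:8].CN(C)[C:1]#[N:5]>>CN(C)[C:1]1=[N:5][N:8]=[N:6][C@@:4]1(C)C#N` are C4-C1 and N8-N5, and no bond has to be broken outright. C4-N6 drops to a single bond. C1-N5, drawn triple in `CN(C)[C:1]#[N:5]`, stands double in the product. C4 carries a methyl group and a cyano group, and C1 carries the dimethylamino group. C1, N5, N8, N6 and C4 end up in a ring of five atoms. As drawn, from left to right, this step is a 1,3-dipolar cycloaddition of a diazo compound to a cyano group.

How high is the saddle point on the way to that ring, and can one number describe it? The level is ωB97M-V/def2-TZVP//B3LYP-D3(BJ)/def2-SVP in the gas phase, the energies are given in electronic energy and a barrier is counted from the separated molecules, unless something else is named. The calculation gives a barrier of 23.4 kcal/mol at ωB97M-V/def2-TZVP//B3LYP-D3(BJ)/def2-SVP in the gas phase, in electronic energy, above the separated molecules.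

What becomes of this value as the kind of energy changes? Zero-point energy comes in with a barrier of 24.4 kcal/mol at ωB97M-V/def2-TZVP//B3LYP-D3(BJ)/def2-SVP in the gas phase, in electronic energy with zero-point energy, above the separated molecules. Enthalpy is the next kind, with a barrier of 23.7 kcal/mol at ωB97M-V/def2-TZVP//B3LYP-D3(BJ)/def2-SVP in the gas phase, in enthalpy, above the separated molecules.

And the free energy? The harmonic treatment arrives at a barrier of 37.8 kcal/mol at ωB97M-V/def2-TZVP//B3LYP-D3(BJ)/def2-SVP in the gas phase, in free energy (harmonic, 1 atm), above the separated molecules. Treating the low modes after Grimme yields a barrier of 38.2 kcal/mol at ωB97M-V/def2-TZVP//B3LYP-D3(BJ)/def2-SVP in the gas phase, in free energy (low modes after Grimme, 1 atm), above the separated molecules.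

One choice remains within the free energy. The standard state says at which concentration or pressure a free energy is counted: a fixed concentration for dissolved molecules, a fixed pressure for gases. With the concentration as the reference, the harmonic treatment comes to a barrier of 35.9 kcal/mol at ωB97M-V/def2-TZVP//B3LYP-D3(BJ)/def2-SVP in the gas phase, in free energy (harmonic, 1 M), above the separated molecules. The low-mode treatment on that reference stands at a barrier of 36.3 kcal/mol at ωB97M-V/def2-TZVP//B3LYP-D3(BJ)/def2-SVP in the gas phase, in free energy (low modes after Grimme, 1 M), above the separated molecules.

From where is the barrier counted? Every value so far starts at the separated molecules. The two partners also form a complex, the minimum at the reactant end of the path, and counting from it brings a barrier of 30.3 kcal/mol at ωB97M-V/def2-TZVP//B3LYP-D3(BJ)/def2-SVP in the gas phase, in electronic energy, above the complex of the two partners. The same starting point in harmonic free energy brings a barrier of 35.2 kcal/mol at ωB97M-V/def2-TZVP//B3LYP-D3(BJ)/def2-SVP in the gas phase, in free energy (harmonic, 1 M), above the complex of the two partners.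

How far apart do the two zeros lie? Counted from the complex of the two partners the barrier in electronic energy at B3LYP-D3(BJ)/def2-SVP in the gas phase is 9.2 kcal/mol higher than counted from the separated molecules. The depth of the complex is no sharp number here: in a double-zeta basis close partners borrow each other's basis functions, and that lowers both the complex and the transition state by a few kcal/mol against the separated molecules.

Where does the step lead, once the ring stands? The ring closes with a reaction energy of -9.3 kcal/mol at B3LYP-D3(BJ)/def2-SVP in the gas phase, in electronic energy, between the minima at the two ends of the path. The step ends on a reaction energy of -15.1 kcal/mol at ωB97M-V/def2-TZVP//B3LYP-D3(BJ)/def2-SVP in the gas phase, in electronic energy, between the minima at the two ends of the path.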